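`CC[N+:5](=[CH2:2])[O-:6].c1coc([C:1]#[N:9])n1>>CC[N:5]1[CH2:2][N:9]=[C:1](c2ncco2)[O:6]1`

`CC[N+:5](=[CH2:2])[O-:6].FC(F)(F)[C:1]#[N:9]>>CC[N:5]1[CH2:2][N:9]=[C:1](C(F)(F)F)[O:6]1`

Taken from left to right as drawn, the one reaction is a 1,3-dipolar cycloaddition of a nitrone to a cyano group and so is the other.

One group is changed between the two reactions: the oxazol-2-yl member has an oxazol-2-yl ring where the trifluoromethyl member has a trifluoromethyl group. In both members the group is bonded directly to C1, an atom whose bonds change, and it stays on C1 from the left-hand side to the right-hand side. On the left-hand side of each reaction stand two separate molecules. One is the nitrone, in which N5 carries a positive formal charge, O6 a negative formal charge, and C2 is double-bonded to N5. The other is the molecule with the cyano group, in which C1 is triple-bonded to N9. On the right-hand side stands one uncharged molecule, built around a five-membered ring of N5, C2, N9, C1 and O6. Two bonds form in each reaction, C2-N9 and O6-C1. C2-N5 drops to a single bond. N9-C1, triple on the left-hand side, is double on the right-hand side. No connection between two labelled atoms is gone. In the ring, C1 is bonded to O6 and N9 as well as to the changed group.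

The four reaction energies are electronic energies, computed at B3LYP-D3(BJ)/def2-SVP; reactants and products keep their gas-phase structures, and the solvent model is applied to these in a single-point calculation; for both members the reaction energy is taken between the separate, relaxed molecules of the two sides, right-hand side less left-hand side; lower means further towards the negative; at 1.0 kcal/mol or less apart, two reaction energies are too close to call.

For the reaction energy in the gas phase the calculation returns -29.1 kcal/mol for the oxazol-2-yl member and -32.9 kcal/mol for the trifluoromethyl member; the two differ by 3.8 kcal/mol, with the trifluoromethyl member the lower.

Taken in a conductor-like polarizable continuum model of toluene, the reaction energy is -27.2 kcal/mol in the oxazol-2-yl member's case and -31.2 kcal/mol in the trifluoromethyl member's, so that the trifluoromethyl member lies 4.0 kcal/mol lower.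

On paper, the trifluoromethyl member's reaction forwards and the oxazol-2-yl member's backwards add up to an exchange, whose energy is the trifluoromethyl member's reaction energy less the oxazol-2-yl member's.

The shifts from the gas phase to the conductor-like model of toluene are +1.9 kcal/mol (the oxazol-2-yl member) and +1.7 kcal/mol (the trifluoromethyl member): the difference goes from -3.8 kcal/mol to -4.0 kcal/mol, a change of 0.2 kcal/mol.

In this class, where 48 pairs of 43 reactions are counted, 0.4 kcal/mol is the median size of a difference's change, 2.7 kcal/mol that of a reaction energy's shift; in eight pairs out of ten the change is 1.5 kcal/mol or less; 27 pairs can be ranked in the gas phase, and in the conductor-like model of toluene the ranking is unchanged in 25, reversed in none and lost, as too close, in 2; this pair was itself counted.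

Looking ahead to the next pair of this class, the difference in the gas phase is kept as the estimate in the conductor-like model of toluene, with 1.5 kcal/mol either way covering eight cases out of ten; in 25 of the 27 ranked pairs the lower member stays the same; one reaction energy alone shifts by 2.7 kcal/mol in the median, at least double the 0.4 kcal/mol of a difference; agreement between the two settings is counted; the accuracy of the continuum model is a separate matter.

In this pair the difference changes by 0.2 kcal/mol, within the rule's 1.5 kcal/mol; and the trifluoromethyl member keeps the lower reaction energy from the gas phase to the conductor-like model of toluene.

How often such an estimate holds was counted on some computed cases of the class; for further cases it may hold less often.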